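`Fc1ccccc1[C:6]#[N+:3][S-:8].CO[CH:5]=[CH2:4]>>CO[C@@H:5]1[C:6](c2ccccc2F)=[N:3][S:8][CH2:4]1`

`COC(=O)C[C:6]#[N+:3][S-:8].CO[CH:5]=[CH2:4]>>COC(=O)C[C:6]1=[N:3][S:8][CH2:4][C@@H:5]1OC`

The two reactions drawn here belong to one class: read from left to right, each is a 1,3-dipolar cycloaddition of a nitrile sulfide to an alkene.

The 2-fluorophenyl member and the (methoxycarbonyl)methyl member share one alkene, methyl vinyl ether, in which C5 carries the methoxy group and C4 is the terminal methylene carbon. They also share the reacting chain of the nitrile sulfide, C6, N3 and S8, drawn with a triple bond C6-N3, a formal positive charge on N3 and a formal negative charge on S8. In both reactions two bonds form, C6-C5 and S8-C4, and no bond breaks. C5-C4 drops to a single bond, and C6-N3 is drawn as a double bond in the product. The one group that is changed stands on C6, an atom that gains a bond. In the 2-fluorophenyl member it is an aromatic ring joined to C6 through a ring carbon, with the fluorine on the neighbouring ring carbon. In the (methoxycarbonyl)methyl member it is a methylene carbon joined to C6 and bearing the ester group. Each product is a five-membered ring holding one sulfur atom, one nitrogen atom and three carbon atoms. Its atoms run C6, N3, S8, C4, C5 around the ring, with the changed group on C6 and the methoxy group on the stereocentre C5.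

The kind of energy and the level stay the same throughout: electronic energy, at B3LYP-D3(BJ)/def2-SVP; the geometries come from the gas phase for both media; at 1.0 kcal/mol or less a gap counts as too close to call; the zero of both barriers is the separated molecules. In the gas phase the calculation gives 8.3 kcal/mol for the 2-fluorophenyl member and 5.0 kcal/mol for the (methoxycarbonyl)methyl member; the gap is 3.3 kcal/mol, and the lower barrier is the (methoxycarbonyl)methyl member's. The barriers in a conductor-like polarizable continuum model of acetonitrile are 11.3 kcal/mol for the 2-fluorophenyl member and 9.8 kcal/mol for the (methoxycarbonyl)methyl member, a gap of 1.5 kcal/mol with the (methoxycarbonyl)methyl member as the lower. The 2-fluorophenyl member's barrier moves by +3.0 kcal/mol from the gas phase to the conductor-like model of acetonitrile, the (methoxycarbonyl)methyl member's by +4.8 kcal/mol; the gap, the (methoxycarbonyl)methyl member's barrier less the 2-fluorophenyl member's, goes from -3.3 kcal/mol to -1.5 kcal/mol: a move of 1.8 kcal/mol. For the 522 pairs counted in this class, which 364 reactions make up, a single barrier moves by a median of 2.9 kcal/mol, the gap of a pair by a median of 0.6 kcal/mol, signs left aside; eight of ten gaps stay within 1.2 kcal/mol; the order that is called in the gas phase, in 284 pairs, stands in the conductor-like model of acetonitrile in 235, is turned round in 1 and is too close to call in 48; this pair is among those counted. Turning to a further pair of the class, the gap in the gas phase stands for the gap in the conductor-like model of acetonitrile, give or take 1.2 kcal/mol in eight cases of ten; a barrier by itself moves by 2.9 kcal/mol in the median, at least twice as far as a gap (0.6 kcal/mol); the 1.2 kcal/mol comes from the spread of the gaps' moves and says nothing of the error of the continuum model. This pair's own move of the gap, 1.8 kcal/mol, lies beyond the 1.2 kcal/mol that covers eight cases of ten; the pair's order holds: the (methoxycarbonyl)methyl member has the lower barrier in the gas phase and in the conductor-like model of acetonitrile.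

How often such an estimate holds was counted on some computed cases of the class; for further cases it may hold less often.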